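`C[CH2:5][CH:9](O)[NH:8][N:6]=O`

The bonds to be made and broken run among the labelled atoms C5, C9, N8 and N6 of `C[CH2:5][CH:9](O)[NH:8][N:6]=O>>[H]/[N:8]=[CH:9]/O.C[CH2:5][N:6]=O`. The steps of one class all share one pattern of changing bonds between the same elements; in this step a carbon-nitrogen bond forms, a carbon-carbon bond breaks, a nitrogen-nitrogen bond breaks and a carbon-nitrogen single bond becomes a double bond; the members are steps that start from one molecule, taken from a public data set and computed anew. Of a structure only the changing bonds, and which of them have an atom in common, decide on membership; 9 non-hydrogen atoms is the largest member's size. The reactant is one open chain, no formal charges anywhere. Start at C9: it carries a hydroxyl group, one hydrogen, N8 and C5. C5 is a methylene bearing a methyl group, which makes the pair an ethyl group on C9. N8 has one hydrogen, and its other neighbour is N6, the nitrogen of a nitroso group. Now the changes, one at a time. C5-N6 forms, joining the methylene carbon to the nitroso nitrogen. C9-C5 breaks, taking the ethyl group off C9. N8-N6 breaks, parting the two nitrogens. C9-N8 rises to a double bond. Worth remembering: at the saddle point C5, C9, N8 and N6 make up a ring of four atoms. Two molecules come out. One has the new double bond between C9 and N8, with C9 now bearing the hydroxyl group and one hydrogen, and N8 bearing one hydrogen. The other has the ethyl group on the nitroso nitrogen N6. One level throughout, B3LYP-D3(BJ)/def2-SVP, gas phase, geometries and harmonic frequencies included; in this class one molecule passes through the saddle point; each barrier is taken from the minimum at the reactant end of the path. A barrier with zero-point energy is the electronic barrier plus the change in the energy that vibrations retain at absolute zero. This step's barrier is 71.4 kcal/mol in electronic energy and 68.4 kcal/mol with zero-point energy: a correction of -3.0 kcal/mol. The class is counted over 55 steps: their median correction is -3.0 kcal/mol, and four in five of them fall between -3.9 kcal/mol and -1.9 kcal/mol; the step told here lies inside that range. A margin of 1.1 kcal/mol around the electronic barrier less 3.0 kcal/mol took in at least four in five of these steps: keep it for a further step. Here: 68.4 kcal/mol with the median correction, 68.4 kcal/mol by the calculation: 0.0 kcal/mol apart, inside the margin.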